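Which groups sit on the reacting atoms? The drawing answers that: `O=C[c:8]1[cH:6][cH:2]o[cH:9]1.FC[CH:3]=[O:1]>>O=C[C:8]1=[CH:6][C@H:2]2O[C@@H:9]1[O:1][C@H:3]2CF`. In the five-membered ring, C2 and C9 are the two carbons bonded to the ring oxygen. C9 is joined to C8, which carries the formyl group, and C2 is joined to C6, which carries a hydrogen. In the other molecule, C3 carries the fluoromethyl group and is double-bonded to O1. Two bonds must form, C2-C3 and C9-O1. As drawn, C6-C8 rises to a double bond, while C2-C6, C8-C9 and C3-O1 drop to single bonds. The reacting atoms form a ring of six atoms at the transition state, which is endo.

As drawn, from left to right, this step is a hetero-Diels-Alder reaction of a diene with a heterodienophile.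

What should such a step cost? The forecaster reasoned that the five-membered ring would give up its special stabilisation. It argued that a carbonyl partner would release less energy than a carbon-carbon double bond. The forecaster judged the pairing to be mismatched because the formyl group and the aldehyde partner would both draw electron density. The forecaster concluded that the step should be hard and that it should be mildly favourable.

A claim like that needs a stated yardstick. Here the level is ωB97M-V/def2-TZVP//B3LYP-D3(BJ)/def2-SVP in the gas phase, energies are told in electronic energy and a barrier is measured from the separated molecules, save where something else is named. The calculation places the saddle point at a 22.7 kcal/mol barrier at ωB97M-V/def2-TZVP//B3LYP-D3(BJ)/def2-SVP in the gas phase, in electronic energy, above the separated molecules. The blind forecast of 30.0 kcal/mol for the barrier in electronic energy above the separated molecules at ωB97M-V/def2-TZVP//B3LYP-D3(BJ)/def2-SVP in the gas phase came out 7.3 kcal/mol too high.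

Is that the only figure one can quote for this saddle point? Zero-point energy brings a 24.9 kcal/mol barrier at ωB97M-V/def2-TZVP//B3LYP-D3(BJ)/def2-SVP in the gas phase, in electronic energy with zero-point energy, above the separated molecules. The enthalpy of activation is the difference in enthalpy between the saddle point and the separated molecules, the electronic energy corrected for zero-point and thermal motion. For that quantity the calculation has a 23.9 kcal/mol barrier at ωB97M-V/def2-TZVP//B3LYP-D3(BJ)/def2-SVP in the gas phase, in enthalpy, above the separated molecules. What about free energy? The harmonic treatment gives a 38.3 kcal/mol barrier at ωB97M-V/def2-TZVP//B3LYP-D3(BJ)/def2-SVP in the gas phase, in free energy (harmonic, 1 atm), above the separated molecules. Treating the low modes differently gives a 38.5 kcal/mol barrier at ωB97M-V/def2-TZVP//B3LYP-D3(BJ)/def2-SVP in the gas phase, in free energy (low modes after Grimme, 1 atm), above the separated molecules. A change of standard state gives a 36.4 kcal/mol barrier at ωB97M-V/def2-TZVP//B3LYP-D3(BJ)/def2-SVP in the gas phase, in free energy (harmonic, 1 M), above the separated molecules. With both changes the figure is a 36.6 kcal/mol barrier at ωB97M-V/def2-TZVP//B3LYP-D3(BJ)/def2-SVP in the gas phase, in free energy (low modes after Grimme, 1 M), above the separated molecules.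

And if the geometries stay put while the method is exchanged? The barrier in electronic energy above the separated molecules in the gas phase, always with the saddle point and the minima on both sides as optimised at B3LYP-D3(BJ)/def2-SVP, comes to 20.8 kcal/mol at B3LYP-D3(BJ)/def2-SVP, 25.0 kcal/mol at B3LYP-D3(BJ)/def2-TZVP, 19.9 kcal/mol at PBE0-D3(BJ)/def2-TZVP and 22.7 kcal/mol at ωB97M-V/def2-TZVP. How far does each figure move from the level that made the geometries? Set against B3LYP-D3(BJ)/def2-SVP, B3LYP-D3(BJ)/def2-TZVP//B3LYP-D3(BJ)/def2-SVP raises the barrier, counted from the separated molecules, by 4.2 kcal/mol; both barriers are in electronic energy in the gas phase. Set against B3LYP-D3(BJ)/def2-SVP, PBE0-D3(BJ)/def2-TZVP//B3LYP-D3(BJ)/def2-SVP moves the barrier, counted from the separated molecules, by 0.9 kcal/mol: the two values count as about the same; both barriers are in electronic energy in the gas phase.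

Where does the step lead? The path has a 7.2 kcal/mol reaction energy at ωB97M-V/def2-TZVP//B3LYP-D3(BJ)/def2-SVP in the gas phase, in electronic energy, between the minima at the two ends of the path. It also shows a 13.5 kcal/mol reaction energy at B3LYP-D3(BJ)/def2-SVP in the gas phase, in electronic energy, between the minima at the two ends of the path. The step has a 0.2 kcal/mol reaction energy at ωB97M-V/def2-TZVP//B3LYP-D3(BJ)/def2-SVP in the gas phase, in electronic energy, between the separate, relaxed molecules of the two sides. The blind forecast of -6.0 kcal/mol for the reaction energy in electronic energy between the separate, relaxed molecules of the two sides at ωB97M-V/def2-TZVP//B3LYP-D3(BJ)/def2-SVP in the gas phase came out 6.2 kcal/mol too low.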